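The forecaster thought at once of a ring falling apart in a single act. Let us put the molecule on the board and go along with that. We have `[H]/N=[C:1]1\[O:4][CH2:3][C:8]1(C)C`, a four-membered ring made of C1, O4, C3 and C8. C1 carries the exocyclic imine nitrogen, C8 carries two methyl groups, and C3 is a methylene group between C8 and O4. The products are `C[C:8](C)=[CH2:3]` and `N=[C:1]=[O:4]`. Reading one side against the other, C8-C1 breaks and C3-O4 breaks, while C8-C3 rises to a double bond and O4-C1 rises to a double bond. The whole step is `[H]/N=[C:1]1\[O:4][CH2:3][C:8]1(C)C>>C[C:8](C)=[CH2:3].N=[C:1]=[O:4]`.

Now the reasoning from the structures alone. The forecaster reasoned that opening the small ring and making two new pi systems would push the reaction forward. It reasoned that the passage should nevertheless be costly, since two sigma bonds would have to be weakened within one four-centre arrangement. The forecaster argued that the two methyl groups on C8 should take something off that cost. It thought that the imine group should take off something further, since the cumulene fragment could be pictured as already prepared inside the ring. From these considerations the forecaster inferred its value for the barrier.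

On the geometry, the forecaster argued that O4 and the imine nitrogen could accept negative charge as the carbon-oxygen bond stretches. It reasoned that the methyl groups on C8 would help the carbon end only indirectly, since C8 is bonded to C1 and has no bond to oxygen. It therefore expected the carbon-oxygen distance to be the more stretched of the two, and it expected the carbon-carbon distance to be clearly stretched as well. For the position of the saddle point the forecaster pictured a central one.

We turn to the calculation, and we begin with the geometry of the ring. In the optimised starting structure we find C8-C1 at 1.52 Å at the reactant end of the path and C3-O4 at 1.46 Å. At the saddle point the reacting atoms form a ring of four atoms, and the structure has a single imaginary frequency of 954i cm-1. We take the carbon-carbon bond of that ring: the optimised saddle point has C8-C1 at 1.85 Å at the transition state. The forecast of 2.00 Å for C8-C1 is 0.15 Å longer than the calculated value and counts as a hit. Across the ring, the bond from the methylene carbon to oxygen comes out as C3-O4 at 2.12 Å. For this second distance, the forecast of 2.10 Å for C3-O4 is 0.02 Å shorter than the calculated value and counts as a hit.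

Next we ask how high the saddle point stands. A word on conventions: what follows is electronic energy at ωB97M-V/def2-TZVP on geometries from B3LYP-D3(BJ)/def2-SVP in the gas phase wherever nothing else is named, with each barrier counted from the minimum at the reactant end of the path. For the climb out of the ring the calculation gives a 55.6 kcal/mol barrier in electronic energy above the minimum at the reactant end of the path at ωB97M-V/def2-TZVP//B3LYP-D3(BJ)/def2-SVP in the gas phase. The blind forecast of 42.0 kcal/mol for the barrier in electronic energy above the minimum at the reactant end of the path at ωB97M-V/def2-TZVP//B3LYP-D3(BJ)/def2-SVP in the gas phase lies 13.6 kcal/mol under the calculated value. Across the whole step we get a reaction energy in electronic energy between the minima at the two ends of the path at ωB97M-V/def2-TZVP//B3LYP-D3(BJ)/def2-SVP in the gas phase that comes to -5.1 kcal/mol.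

What remains is how far the bonds have come at the top. Again a convention: by bond order is meant the Wiberg bond order in the IAO basis, by charge the IAO charge, at B3LYP-D3(BJ)/def2-SVP. For the two bonds that break, the bond order of C8-C1 at the transition state, 0.48, is larger than that of C3-O4, 0.22. The two bonds that stay in the fragments show a bond order of 1.27 for C8-C3 at the transition state and a bond order of 1.42 for O4-C1. Expressed as progress, C8-C1 has made 49% of its change in bond order, and C3-O4 has made 76% of its change in bond order. We also note that on average the two breaking bonds stand at 63% of their change in bond order. As to where the saddle point lies on the path, the blind forecast that the transition state would be central does not hold: the transition state is late.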